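How high is the barrier when dimethylamine attacks the chlorine-bearing ring carbon, and what do the two changing bonds measure at the transition state? The calculation used OrbMol v2, a neural network potential.

Let us begin with what the forecaster could see: the drawn structures and the two bonds that change. It could see no calculated number. Here is the step as drawn: `O=C(c1nc2c(C(F)(F)F)cc(-c3ccoc3)cn2[c:1]1[Cl:5])N1CC[C@@H](c2ccncc2)C1.C[NH:3]C>>C[NH+:3](C)[c:1]1c(C(=O)N2CC[C@@H](c3ccncc3)C2)nc2c(C(F)(F)F)cc(-c3ccoc3)cn21.[Cl-:5]`

As drawn, the step is an attack of a neutral amine on a heteroaryl carbon that bears chlorine.

C1 belongs to the five-membered ring and carries Cl5, and the carbon beside it carries the amide group. N3 is the nitrogen of the dimethylamine, with one hydrogen and two methyl groups. C1-N3 forms and C1-Cl5 breaks. In the product N3 bears a positive formal charge, and Cl5 stands apart as chloride.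

The forecaster reasoned that the step would have to separate charge, and that only the attraction within the charged pair would pay for it. The forecaster judged C1 a poor electrophilic site. It reasoned that the lone pair of the neighbouring bridgehead nitrogen would feed the ring and leave this carbon rich in electrons. Some help should come from the amide group and from the trifluoromethyl group. The forecaster assumed that the amide would be twisted, and it thought amides weak acceptors anyway. Disrupting the electron system of the five-membered ring should add a further cost. The forecaster concluded that all these costs would fall on the barrier.

The forecaster reasoned that chloride should leave as the nitrogen bonds. The forecaster pictured a late, polar transition state. There C1-N3 would be short of a finished bond, and C1-Cl5 should be clearly stretched toward ionic separation.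

Numbers mean electronic energy, gas phase, with barriers from the complex of the two partners, save where noted.

For the climb itself, the calculation has a barrier that comes to 26.7 kcal/mol. Only one starting conformer was followed. A fit to DFT on like steps has the saddle point lowered by three tenths of a kcal/mol.

The blind forecast of 40.0 kcal/mol for the barrier came out 13.3 kcal/mol too high.

Across the whole step there is a reaction energy of -5.0 kcal/mol between the minima at the two ends of the path.

Now the bonds themselves. GFN2-xTB supplied the Wiberg bond orders and the charges. The saddle point shows C1-N3 with a bond order of 0.52 at the transition state and C1-Cl5 with a bond order of 0.87. The substrate has taken up charge at the transition state, and the dimethylamine has given up charge at the transition state.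

Turning to lengths, the product has C1-N3 measuring 1.44 Å at the product end of the path. The saddle point has C1-N3 measuring 1.77 Å at the transition state. The forecast of 1.65 Å for C1-N3 came out 0.12 Å too short, which counts as a hit.

For the other bond, the reactant has C1-Cl5 measuring 1.70 Å at the reactant end of the path. The optimised saddle point has C1-Cl5 measuring 1.83 Å at the transition state. The forecast of 2.20 Å for C1-Cl5 came out 0.37 Å too long. The potential's model is ωB97M-V/def2-TZVPD.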